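What could the forecaster see? It had the structures, the bonds that change, the level and the medium. It had no number from the calculation. I begin where it began, with the drawing.

Here is the step: `c1ccc(-[n:6]2[n:1][n:4][c:9](-c3ccncc3)[n:8]2)cc1>>c1ccc([N-:6][N+:8]#[C:9]c2ccncc2)cc1.[N:1]#[N:4]`.

The step drawn here, read from left to right, is a loss of dinitrogen from a 2,5-disubstituted tetrazole to a nitrile imine.

I read the ring. It has five atoms, in the order N6, N1, N4, C9, N8. N6 carries the phenyl group. C9 carries the pyridyl group. Two bonds break, C9-N4 and N6-N1. N1 and N4 stay bonded to each other and leave as dinitrogen. N6, N8 and C9 stay behind as a chain. In the product N6 is drawn with a negative charge, N8 with a positive charge, and a triple bond joins N8 to C9.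

Now the forecaster's reasoning, step by step. The forecaster reasoned that nothing would repay the cost until the dinitrogen was nearly free. It argued that the barrier would pay for the lost stabilization of the ring and for bending the three-atom chain toward a line. The forecaster expected the phenyl and pyridyl groups to ease that cost somewhat. The forecaster thought that N6-N1 would have the better stabilized cleavage, since the phenyl group on N6 would take up the emerging charge. It expected N6-N1 to be the longer of the two at the transition state. C9-N4 was thought to stay shorter, since C9 would be partly held within the forming triple bond. The forecaster expected a late transition state, since the ring would have to be largely destroyed before the products gained their own stabilization.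

Now the calculation. It locates a saddle point with a single imaginary frequency of 412i cm-1. Which stretch carries that mode? C9-N4 makes up 91% of the stretching of the two breaking bonds in the imaginary mode, and N6-N1 makes up 9% of the stretching of the two breaking bonds in the imaginary mode.

I take the lengths one bond at a time. The reactant end comes with a C9-N4 distance of 1.36 Å at the reactant end of the path. The saddle point has a C9-N4 distance of 1.80 Å at the transition state. The forecast of 1.95 Å for C9-N4 is 0.15 Å longer than the calculated value and counts as a hit.

Now the other breaking bond. Back at the reactant end I find an N6-N1 distance of 1.33 Å at the reactant end of the path. The saddle point stretches this to an N6-N1 distance of 2.26 Å at the transition state. The forecast of 2.10 Å for N6-N1 is 0.16 Å shorter than the calculated value.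

Lengths are settled. I need a second measure. The bond orders are of Wiberg's kind, in the IAO basis and the charges are IAO charges, at B3LYP-D3(BJ)/def2-SVP. At the saddle point, the bond order of N6-N1 at the transition state, 0.26, is smaller than that of C9-N4, 0.50. I also read C9-N8 with a bond order of 1.82 at the transition state and N1-N4 with a bond order of 2.58.

How far has each breaking bond come? C9-N4 has made 62% of its change in bond order, and N6-N1 has made 80% of its change in bond order. On average the two breaking bonds stand at 71% of their change in bond order. The pair shows a synchronicity of 0.87 at the transition state. The blind forecast that the transition state would be late holds: this is a late transition state.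

What is the shape of the path? The path runs in two stages through a single transition state, with no minimum between them. Along the path N6-N1 changes before C9-N4.

One question remains: how high is the climb? First I fix the terms. The level is ωB97M-V/def2-TZVP//B3LYP-D3(BJ)/def2-SVP in the gas phase and the energies are given in free energy (low modes after Grimme, 1 atm), unless something else is named; a barrier is counted from the minimum at the reactant end of the path. For the whole step I write down a reaction energy in free energy (low modes after Grimme, 1 atm) between the minima at the two ends of the path at ωB97M-V/def2-TZVP//B3LYP-D3(BJ)/def2-SVP in the gas phase that comes to 14.0 kcal/mol.

The barrier comes next, and I go through the levels in turn. On the geometries optimised at B3LYP-D3(BJ)/def2-SVP, the saddle point's and those of the minima on both sides, the barrier in free energy (low modes after Grimme, 1 atm) above the minimum at the reactant end of the path in the gas phase comes to 34.0 kcal/mol at B3LYP-D3(BJ)/def2-SVP, 33.8 kcal/mol at B3LYP-D3(BJ)/6-31G(d), 43.9 kcal/mol at M06-2X/6-31G(d), 42.6 kcal/mol at ωB97X-D/def2-TZVP and 43.0 kcal/mol at ωB97M-V/def2-TZVP. The blind forecast of 36.0 kcal/mol for the barrier in free energy (low modes after Grimme, 1 atm) above the minimum at the reactant end of the path at ωB97M-V/def2-TZVP//B3LYP-D3(BJ)/def2-SVP in the gas phase lies 7.0 kcal/mol under the calculated value.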